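Look at the groups on the reacting atoms in `CC[CH2:8][C:1](C)(C)[N+:4](=[O:5])[O-:3]>>CC[CH:8]=[C:1](C)C.[N:4](=[O:5])[OH:3]`. What do you find on C1? It carries two methyl groups and, through N4, the nitro group. Its neighbour C8 carries an ethyl group and the hydrogen H8, and O3 is one of the two nitro oxygens. Which bonds must change? H8-C8 breaks, H8-O3 forms and C1-N4 breaks. C8-C1 rises to a double bond in the alkene on the right.

As drawn, from left to right, this step is a five-centre loss of nitrous acid from a nitroalkane.

Where does the geometry come from? The saddle point and the minima on both sides were optimised at B3LYP-D3(BJ)/def2-SVP in the gas phase, and every other level you meet here is a single point on those geometries. Two questions are open for you. How high is the barrier at each level, and what does each change of level do to it? Barriers are counted from the reactant at its lowest located minimum; unless something else is named they are given in electronic energy, in the gas phase, at B3LYP-D3(BJ)/def2-SVP.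

Begin with the shifts. What does another functional on the same basis set do? In electronic energy in the gas phase, the change from B3LYP-D3(BJ)/def2-SVP to PBE0-D3(BJ)/def2-SVP//B3LYP-D3(BJ)/def2-SVP raises the barrier, counted from the reactant at its lowest located minimum, by 3.1 kcal/mol. Now take a third functional, with one basis set and then with a second. In electronic energy in the gas phase, the change from B3LYP-D3(BJ)/def2-SVP to M06-2X/6-31G(d)//B3LYP-D3(BJ)/def2-SVP raises the barrier, counted from the reactant at its lowest located minimum, by 8.6 kcal/mol. With the second basis set, in electronic energy in the gas phase, the change from B3LYP-D3(BJ)/def2-SVP to M06-2X/6-311+G(d,p)//B3LYP-D3(BJ)/def2-SVP raises the barrier, counted from the reactant at its lowest located minimum, by 4.8 kcal/mol. One further functional remains, on a basis set of its own. In electronic energy in the gas phase, the change from B3LYP-D3(BJ)/def2-SVP to ωB97M-V/def2-TZVP//B3LYP-D3(BJ)/def2-SVP raises the barrier, counted from the reactant at its lowest located minimum, by 3.2 kcal/mol.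

Now for the barriers themselves, in the same order, starting from the geometry's own level. To reach the saddle point, the reactant has to cross a barrier in electronic energy above the reactant at its lowest located minimum at B3LYP-D3(BJ)/def2-SVP in the gas phase that comes to 43.1 kcal/mol. Next in line you have a barrier in electronic energy above the reactant at its lowest located minimum at PBE0-D3(BJ)/def2-SVP//B3LYP-D3(BJ)/def2-SVP in the gas phase that comes to 46.2 kcal/mol. The third functional brings a barrier in electronic energy above the reactant at its lowest located minimum at M06-2X/6-31G(d)//B3LYP-D3(BJ)/def2-SVP in the gas phase that comes to 51.7 kcal/mol. With its second basis set, you read a barrier in electronic energy above the reactant at its lowest located minimum at M06-2X/6-311+G(d,p)//B3LYP-D3(BJ)/def2-SVP in the gas phase that comes to 47.9 kcal/mol. The series closes with a barrier in electronic energy above the reactant at its lowest located minimum at ωB97M-V/def2-TZVP//B3LYP-D3(BJ)/def2-SVP in the gas phase that comes to 46.3 kcal/mol.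

What does it cost to reach the alkene and the nitrous acid as separate molecules? The calculation arrives at a reaction energy of 27.1 kcal/mol in electronic energy between the separate, relaxed molecules of the two sides at B3LYP-D3(BJ)/def2-SVP in the gas phase. Next you have a reaction energy of 32.1 kcal/mol in electronic energy between the separate, relaxed molecules of the two sides at PBE0-D3(BJ)/def2-SVP//B3LYP-D3(BJ)/def2-SVP in the gas phase. The third functional brings a reaction energy of 28.8 kcal/mol in electronic energy between the separate, relaxed molecules of the two sides at M06-2X/6-31G(d)//B3LYP-D3(BJ)/def2-SVP in the gas phase. With its second basis set, you read a reaction energy of 25.4 kcal/mol in electronic energy between the separate, relaxed molecules of the two sides at M06-2X/6-311+G(d,p)//B3LYP-D3(BJ)/def2-SVP in the gas phase. The series closes with a reaction energy of 22.7 kcal/mol in electronic energy between the separate, relaxed molecules of the two sides at ωB97M-V/def2-TZVP//B3LYP-D3(BJ)/def2-SVP in the gas phase.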